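The groups on and next to the reacting atoms can be read straight off the drawing: `Cc1ccc(/[N:7]=[CH:2]/[O:8][c:1]2ccccc2)cc1>>Cc1ccc([N:7]([CH:2]=[O:8])[c:1]2ccccc2)cc1`. As drawn, from left to right, this step is a Chapman rearrangement. On the left stands one uncharged molecule with two benzene rings, linked through a chain of three atoms: N7, C2 and O8. N7 carries the para-tolyl group, a benzene ring with a methyl group para to the nitrogen, and it has a double bond to C2. It bears no hydrogen. C2 sits in the middle of the chain, with one hydrogen, that double bond and a single bond to O8. O8 has two single bonds, one to C2 and one to C1. C1 is a ring carbon of a plain phenyl group, which has no other substituent; the two ring carbons next to C1 each bear a hydrogen. Four bonds change, all among the atoms C1, N7, C2 and O8. C1-O8 breaks and C1-N7 forms, so the phenyl group passes from oxygen to nitrogen within the one molecule, and no second reactant enters. C2-N7 drops to a single bond, and O8-C2 rises to a double bond. The tolyl ring stays on N7 throughout, the methyl group stays on its ring, and C2 keeps its hydrogen. New in the product, `Cc1ccc([N:7]([CH:2]=[O:8])[c:1]2ccccc2)cc1`, is a nitrogen bearing two aryl rings and a formyl group: N7 now has three single bonds, and O8 is the carbonyl oxygen of a formamide. Geometries from B3LYP-D3(BJ)/def2-SVP; on them electronic energies in the gas phase, barriers from the reactant at its lowest located minimum. 44.5 kcal/mol at B3LYP-D3(BJ)/def2-SVP, 42.7 kcal/mol at B3LYP-D3(BJ)/def2-TZVP: this step's barrier moves by -1.8 kcal/mol between the two. Among the 117 steps of its class computed alike the median move is -0.5 kcal/mol; between -1.8 kcal/mol and +0.1 kcal/mol lie eight of ten: this step lies at the lower edge of that span. A small median move, -0.5 kcal/mol: what counts on a next step of this class computed alike is the allowance, 1.3 kcal/mol around the barrier at B3LYP-D3(BJ)/def2-SVP with the median added: it held in eight of ten or more of these steps. On this step itself 44.5 kcal/mol with the median added gives 44.0 kcal/mol, 1.3 kcal/mol from the 42.7 kcal/mol at B3LYP-D3(BJ)/def2-TZVP: within that allowance; taken as it is, the barrier at B3LYP-D3(BJ)/def2-SVP misses that at B3LYP-D3(BJ)/def2-TZVP by 1.8 kcal/mol; this step is itself among the 117 steps counted.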